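Look at the reactant with me, `C[C:1](N)([CH2:7]O)[CH2:6][CH:8]=O`, and read off what sits where. C1 is a carbon with four heavy neighbours: a methyl group, an amino group, the methylene C7 that bears a hydroxyl group, and the methylene C6. C6 in turn is bonded to C8, the aldehyde carbon. Now look at the products, `C[C:1](N)=[CH2:6]` and `O=[CH:8][CH2:7]O`. What has happened? The hydroxymethyl carbon C7 has left C1 and ended up on the aldehyde carbon C8, while C8 has left C6.

Let us go through the bonds one by one. C1-C7 breaks. C6-C8 breaks. C7-C8 forms. C1-C6 rises to a double bond, and it keeps the methyl group and the amino group on C1. You can write the whole step as `C[C:1](N)([CH2:7]O)[CH2:6][CH:8]=O>>C[C:1](N)=[CH2:6].O=[CH:8][CH2:7]O`. Which atoms take part? C1, C6, C8 and C7, and at the saddle point these reacting atoms form a ring of four atoms.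

The saddle point and the minima on both sides were optimised at B3LYP-D3(BJ)/def2-SVP in the gas phase, and every other level you will hear about is a single point on those geometries. Here are the questions for today. How high is the barrier for such an exchange of two carbon-carbon bonds? How endothermic is the step? And how far does the answer differ from level to level?

Before any energy, a word on convention: what follows is electronic energy at B3LYP-D3(BJ)/def2-SVP in the gas phase wherever nothing else is named, with each barrier counted from the minimum at the reactant end of the path. For the height of the saddle point the calculation finds a 57.3 kcal/mol barrier in electronic energy above the minimum at the reactant end of the path at B3LYP-D3(BJ)/def2-SVP in the gas phase. On the product side you get a reaction energy in electronic energy between the minima at the two ends of the path at B3LYP-D3(BJ)/def2-SVP in the gas phase that comes to 12.4 kcal/mol.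

What does the dispersion term contribute here? Take it away and you have a 58.2 kcal/mol barrier in electronic energy above the minimum at the reactant end of the path at B3LYP/def2-SVP//B3LYP-D3(BJ)/def2-SVP in the gas phase; at B3LYP-D3(BJ)/def2-SVP, in electronic energy, the D3(BJ) dispersion term moves the barrier, counted from the minimum at the reactant end of the path, by 0.8 kcal/mol, which counts as about the same. The reaction energy comes along too, as a reaction energy in electronic energy between the minima at the two ends of the path at B3LYP/def2-SVP//B3LYP-D3(BJ)/def2-SVP in the gas phase that comes to 11.2 kcal/mol.

Now the next level by name. The single points yield a 63.9 kcal/mol barrier in electronic energy above the minimum at the reactant end of the path at M06-2X/def2-TZVP//B3LYP-D3(BJ)/def2-SVP in the gas phase. As for the shift, going from B3LYP-D3(BJ)/def2-SVP to M06-2X/def2-TZVP//B3LYP-D3(BJ)/def2-SVP, in electronic energy in the gas phase, raises the barrier, counted from the minimum at the reactant end of the path, by 6.5 kcal/mol. For the two ends of the path you find a reaction energy in electronic energy between the minima at the two ends of the path at M06-2X/def2-TZVP//B3LYP-D3(BJ)/def2-SVP in the gas phase that comes to 12.4 kcal/mol.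

One level is left. What does it say about the saddle point? You obtain a 64.8 kcal/mol barrier in electronic energy above the minimum at the reactant end of the path at ωB97M-V/def2-TZVP//B3LYP-D3(BJ)/def2-SVP in the gas phase. Beside it stands a reaction energy in electronic energy between the minima at the two ends of the path at ωB97M-V/def2-TZVP//B3LYP-D3(BJ)/def2-SVP in the gas phase that comes to 13.7 kcal/mol. And for the shift against the geometry's own level, going from B3LYP-D3(BJ)/def2-SVP to ωB97M-V/def2-TZVP//B3LYP-D3(BJ)/def2-SVP, in electronic energy in the gas phase, raises the barrier, counted from the minimum at the reactant end of the path, by 7.5 kcal/mol.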